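Which groups sit on or next to the reacting atoms? They can be read off the reaction as drawn: `C/[N+:1]([CH2-:6])=[CH:8]/C#N.CO/[CH:2]=[CH:9]/C>>CO[C@@H:2]1[CH2:6][N:1](C)[C@@H:8](C#N)[C@H:9]1C`.

The step drawn here, read from left to right, is a 1,3-dipolar cycloaddition of an azomethine ylide to an alkene.

What does the ylide bring? Its middle atom is N1, which carries a methyl group and the formal positive charge. On one side of N1 stands C6, a methylene end with the formal negative charge. On the other side stands C8, doubly bonded to N1 and bearing one hydrogen and the cyano group.

What does the alkene bring? Its double bond joins C2 and C9. C2 carries the methoxy group and one hydrogen, and C9 carries the methyl group and one hydrogen.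

Which bonds change? Two bonds form: C8-C9 joins the cyano-bearing end of the ylide to the methyl-bearing alkene carbon, and C6-C2 joins the methylene end to the methoxy-bearing carbon. C9-C2 and N1-C8 each drop to a single bond.

What is new in the product? It holds a five-membered ring of N1, C6, C2, C9 and C8. In it C2, C8 and C9 each bear one hydrogen beside the methoxy, cyano and methyl group respectively, C6 is a ring methylene, and N1 is a neutral ring nitrogen.

In this class two molecules meet at the saddle point; level, geometries and harmonic frequencies: B3LYP-D3(BJ)/def2-SVP; ideal gases, 298.15 K, 1 atm each; barriers count from the separated molecules.

Three terms lead from the electronic barrier to the free energy of activation: zero-point energy, thermal enthalpy, and minus the temperature times the entropy, each as a change.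

In electronic energy the barrier is 3.4 kcal/mol, in free energy 17.4 kcal/mol: this step's correction comes to +14.0 kcal/mol.

Two molecules become one unit at the saddle point, so free motion turns into vibration: the entropy term alone comes to +13.5 kcal/mol.

62 steps of the class are counted: their median correction is +14.4 kcal/mol, and four of five run from +13.5 kcal/mol to +15.2 kcal/mol; this step's correction lies inside that range.

The rule to carry over: electronic barrier plus 14.4 kcal/mol gives the barrier in free energy, within 0.9 kcal/mol for at least four in five counted steps.

3.4 kcal/mol plus 14.4 kcal/mol makes 17.8 kcal/mol; computed: 17.4 kcal/mol; the gap, 0.4 kcal/mol, lies inside the margin.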